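This case concerns one step, drawn as `n1c2c(n([C@H]3[C@H](O)[C@H](O)[C@H](O3)CO)c1)ncnc2N([C:3]([O:2][C:9](C)(C)[CH3:5])=[O:6])COCc1ccccc1>>[CH2:5]=[C:9](C)C.c1nc2c(N([C:3](=[O:2])[OH:6])COCc3ccccc3)ncnc2n1[C@@H]1O[C@H](CO)[C@H]([C@H]1O)O`. In the reactant, C9 carries the methyl carbon C5, two other methyl groups and O2, and H5 is one of the hydrogens on C5. O2 links C9 to the carbonyl carbon C3, and C3 bears the doubly bonded O6 and a nitrogen. That nitrogen also carries a benzyloxymethyl group and a fused ring system, and the fused ring system in turn bears a sugar ring. As drawn, the step is a loss of isobutene from a tert-butyl carbamate.

The drawn structures fix the bookkeeping. O6-H5 forms, while C9-O2 and C5-H5 break. C9-C5 rises to a double bond, O2-C3 turns into a double bond, and C3-O6 becomes single. So H5 moves from C5 to O6, and the two carbon-oxygen bonds at C3 exchange their roles. The drawing places all of this in one step, and it leaves the geometry open. How long are the three bonds to be made or broken at the saddle point? And how do the bonds at C3 and the bond between C9 and C5 stand there?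

The reactant has C9-O2 at 1.47 Å at the start of the path and a C5-H5 distance of 1.09 Å at the path's reactant end. The saddle point shows O6-H5 measuring 1.41 Å and C9-O2 at 2.22 Å and C5-H5 at 1.25 Å. The product has O6-H5 at 0.98 Å at the path's end.

Lengths alone leave the bonding unstated, and here the Wiberg bond orders stem from GFN2-xTB. Which bond orders go with these lengths? The hydrogen H5 shows an O6-H5 bond order of 0.27 in the transition state and a C5-H5 bond order of 0.55. On the side of the tertiary carbon, the calculation yields a C9-O2 bond order of 0.17 and a C9-C5 bond order of 1.37. The carbamate carbon C3 has a C3-O6 bond order of 1.39 and an O2-C3 bond order of 1.47.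

How large is the barrier, and where does the step end? The origin of coordinates and energies is a neural network potential, OrbMol v2. The potential approximates ωB97M-V with def2-TZVPD. A small network trained on similar steps at the potential's target DFT level corrected the electronic energies. For this discussion, energies are gas-phase electronic energy, measured from the minimum on the reactant side. The step has an activation barrier of 39.5 kcal/mol. Reactant and products are separated by a 6.9 kcal/mol reaction energy from start to end of the path, the products staying together as one complex. The path was traced from one initial conformer. Zero-point energy is left out of the electronic energies, and a hydrogen moves in this step.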